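`FC(F)(F)c1ccc([N:6]=[N+:1]=[N-:4])cc1.C/[CH:3]=[CH:8]/[N+](=O)[O-]>>C[C@H:3]1[N:4]=[N:1][N:6](c2ccc(C(F)(F)F)cc2)[C@@H:8]1[N+](=O)[O-]`

As drawn, an aryl azide bearing a para trifluoromethyl group meets a nitroalkene with a methyl group at its other alkene carbon. Two bonds form, N6-C8 and N4-C3, and the product is a five-membered ring of three nitrogen and two carbon atoms that keeps one nitrogen-nitrogen double bond. In the calculation, the reactant end of the path is one complex in which the two partners lie side by side.

The IAO charges on the labelled atoms, at B3LYP-D3(BJ)/def2-SVP, in e, each at the reactant end of the path, at the transition state and at the product end: N6 -0.25, -0.16, -0.06; N1 0.34, 0.18, -0.01; N4 -0.16, -0.14, -0.15; C8 -0.12, -0.08, 0.01; C3 -0.07, -0.10, -0.03.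

N1 is the central nitrogen of the azide group, drawn with a formal positive charge between its two nitrogen neighbours, and the largest shift toward negative charge among the labelled atoms on the way to the transition state is N1's: 0.16 e. For the aryl azide and the nitroalkene each taken as a whole, neither partner's net charge reaches 0.05 e at the transition state.

Once more in the order reactant end of the path, transition state, product end, the bonds that change have these Wiberg orders (IAO basis, at B3LYP-D3(BJ)/def2-SVP): N6-C8 0.00, 0.33, 1.02; N4-C3 0.00, 0.42, 0.98; N6-N1 1.50, 1.40, 1.10; C8-C3 1.85, 1.44, 0.96; N4-N1 2.32, 2.06, 1.85.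

N4 is the terminal nitrogen of the azide group and C3 the alkene carbon that carries the methyl group; N4-C3 makes up 63% of the stretching of the two forming bonds in the transition state's imaginary mode (391i cm-1): the largest share. The Wiberg orders of an atom's own changing bonds, summed at the reactant end of the path, then at the transition state, then at the product end: N1 (N6-N1 and N4-N1): 3.82, 3.46, 2.95, with a value at the transition state that is neither its lowest nor its highest by as much as 0.10.

For the closure of the ring from the azide group and the alkene carbons, the computed climb is a barrier of 19.3 kcal/mol in electronic energy above the separated molecules at ωB97M-V/def2-TZVP//B3LYP-D3(BJ)/def2-SVP in the gas phase.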